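I start with what is drawn. There is one furan partner, `COc1ccco1`, and two aldehydes, `O=CCC(F)F` and `O=CCF`. I write out the difluoromethyl member in full: `CO[c:9]1o[cH:5][cH:8][cH:3]1.FC(F)C[CH:2]=[O:1]>>CO[C@:9]12O[C@H:5]([CH:8]=[CH:3]1)[C@H:2](CC(F)F)[O:1]2`. The methoxy group sits on C9. C5 carries a hydrogen. C9 and C5 both stand beside the ring oxygen. The aldehyde carbon is C2, and its oxygen is O1. Two bonds form: C5-C2 and C9-O1.

Now the one change. It sits in the side chain on C2. In the fluoro member, the carbon bonded to C2 carries one fluorine. In the difluoromethyl member, that carbon is a methylene, and the next carbon along carries two fluorines.

What should that do? The forecaster reasoned that the barrier would hang mainly on how electrophilic C2 was. The forecaster argued that inductive pull would weaken sharply with each intervening bond. One near fluorine should polarize the carbonyl more than two distant ones. The forecaster expected the fluoro member to have the lower barrier. The forecaster guessed a size for the gap as well.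

Unless something else is named, barriers are counted from the separated molecules and given in electronic energy, in the gas phase, at ωB97M-V/def2-TZVP//B3LYP-D3(BJ)/def2-SVP. On the order of the two barriers, the blind forecast that the fluoro member would have the lower barrier holds: the barrier in electronic energy above the separated molecules at ωB97M-V/def2-TZVP//B3LYP-D3(BJ)/def2-SVP in the gas phase for the fluoro member, 10.9 kcal/mol, is lower than that for the difluoromethyl member, 12.7 kcal/mol. The blind forecast of 1.3 kcal/mol for the gap by which the fluoro member would lie below the other, both barriers taken in electronic energy above the separated molecules at ωB97M-V/def2-TZVP//B3LYP-D3(BJ)/def2-SVP in the gas phase, came out 0.5 kcal/mol too small, which counts as a hit. For the change from one side chain to the other, the calculation says that the barrier in electronic energy above the separated molecules at ωB97M-V/def2-TZVP//B3LYP-D3(BJ)/def2-SVP in the gas phase of the difluoromethyl member lies 1.8 kcal/mol above that of the fluoro member.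

Now I look at each transition state. By bond order is meant the Wiberg bond order in the IAO basis, by charge the IAO charge, at B3LYP-D3(BJ)/def2-SVP. I begin at C2, the atom beside the side chain. Its new bond is C5-C2, and the other new bond is C9-O1. At the transition state of the fluoro member, C5-C2 is further along than C9-O1. I check the other chain: C5-C2 is further along than C9-O1 at the transition state of the difluoromethyl member. Where does each saddle point stand on its path? The transition state is central in both members.

Next I go through bond progress, charges and evenness, one at a time. The two members are about the same in the mean share of their change in bond order that the two forming bonds have made, the charge on C5, the charge on C9, the charge on C2, the charge on O1 and the synchronicity, all at the transition state.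

Where does the step end? The calculation finds that the reaction energy in electronic energy between the separate, relaxed molecules of the two sides at ωB97M-V/def2-TZVP//B3LYP-D3(BJ)/def2-SVP in the gas phase for the fluoro member, -8.4 kcal/mol, and that for the difluoromethyl member, -8.2 kcal/mol, are about the same.

I set one further pair of barriers beside the first. The barrier in electronic energy above the separated molecules at B3LYP-D3(BJ)/def2-SVP in the gas phase for the difluoromethyl member, 10.4 kcal/mol, is higher than that for the fluoro member, 8.0 kcal/mol.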